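The bonds to be made in `C[Si](C)(C)[CH:8]=[N+:7]=[N-:1].COC(=O)[C:3]#[C:6]C(F)(F)F>>COC(=O)[C:3]1=[C:6](C(F)(F)F)[C@H:8]([Si](C)(C)C)[N:7]=[N:1]1` are C8-C6 and N1-C3; as drawn, no bond has to break outright. The diazo compound `C[Si](C)(C)[CH:8]=[N+:7]=[N-:1]` carries one hydrogen and the trimethylsilyl group on C8, which is doubly bonded to the central nitrogen N7, and N7 is doubly bonded in turn to the terminal nitrogen N1. N7 bears a formal positive charge and N1 a formal negative charge, and the three atoms C8, N7 and N1 make a chain whose ends are C8 and N1. The alkyne `COC(=O)[C:3]#[C:6]C(F)(F)F` supplies the other two atoms: C3 carries the ester group, C6 carries the trifluoromethyl group, and neither alkyne carbon bears hydrogen. Two pairings of chain ends with alkyne carbons are possible, and the product as drawn has one of them: C8 is joined to C6, the carbon with the trifluoromethyl group, and N1 is joined to C3, the carbon with the ester group. Both new bonds belong to the same step, and at the saddle point the reacting atoms form a ring of five atoms. Reading around the product `COC(=O)[C:3]1=[C:6](C(F)(F)F)[C@H:8]([Si](C)(C)C)[N:7]=[N:1]1` gives C3, C6, C8, N7 and N1, a five-membered ring. C8-N7 drops to a single bond. C6-C3 is a triple bond in the alkyne and a double bond in the ring, and N7-N1 is drawn as a double bond on both sides of the arrow. C8 now has four single bonds, to hydrogen, silicon, C6 and N7, and it is the stereocentre of the product as drawn. The formal charges on N7 and N1 are gone, and the product is drawn with no charge on any atom. The ester group and the trifluoromethyl group stand on adjacent ring carbons, and the silyl group stays on C8. How high is the barrier on the way to this ring?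

Energies are electronic, at B3LYP-D3(BJ)/def2-SVP; the barrier is counted from the complex of the two partners; each number in a solvent rests on single points at the gas-phase geometries and is set against the gas phase; 0.5 kcal/mol or less counts as about the same. The calculation gives a barrier of 10.6 kcal/mol in the gas phase. In the conductor-like model acetonitrile lowers the barrier by 2.6 kcal/mol and toluene lowers it by 1.4 kcal/mol. In SMD acetonitrile lowers the barrier by 2.5 kcal/mol and toluene lowers it by 1.2 kcal/mol. The conductor-like model and SMD lie within 0.5 kcal/mol of each other in the barrier, for each solvent. By charge is meant the IAO charge. The labelled atoms are C8, N7 and N1 of the diazo compound and C3 and C6 of the alkyne, the five ring atoms of the product as drawn, and the bonds that change at them are C8-C6, N1-C3, C8-N7, C6-C3 and N7-N1. Signs aside, the labelled atoms bear 0.16 e less charge at the transition state than at the reactant end of the path. Take 100 steps computed alike whose labelled atoms bear over 0.10 e less charge, signs aside, at the transition state: acetonitrile in the conductor-like model lowers the barrier in 31 of them, leaves it about the same in 35 and raises it in 34; this step is among the 31 with the lower barrier; in SMD acetonitrile lowers this step's barrier.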